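The question is how high the barrier of the step `COC[C@@]1(C)C[C@@H:9]2[C:3](=O)[O:8][C@H:2]1[CH:5]=[CH:6]2>>O=[C:3]=[O:8].COC[C@@]1(C)C[CH:9]=[CH:6][CH:5]=[CH:2]1` stands, and how that number moves with the level of theory.

C2 carries the ring oxygen O8 and stands next to the quaternary carbon with its methyl and methoxymethyl groups. C9 carries the carbonyl carbon C3 and stands next to a ring methylene. C5 and C6 share the double bond of the bridge, with C5 on C2 and C6 on C9. The bonds C9-C3 and C2-O8 break. C9-C6 and C5-C2 each rise to a double bond, C6-C5 drops to a single bond, and O8-C3 rises to a double bond. Carbon dioxide leaves, and a ring of six carbons with two conjugated double bonds stays behind. The step drawn here, read from left to right, is a retro-Diels-Alder loss of carbon dioxide from the bicyclic adduct of a 2-pyrone and an alkene.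

The forecaster reasoned that the step would be eased because a conjugated diene would form and carbon dioxide would leave as an exceptionally stable linear molecule. The forecaster thought the groups on the quaternary carbon too remote to alter the barrier much. The forecaster reasoned that two sigma bonds would be traded for two pi bonds, and that the strong second pi bond of carbon dioxide would add to the gain. The forecaster expected the step to run downhill in electronic energy, with the gain kept in check by a product ring that still holds a saturated quaternary carbon.

What follows is electronic energy at ωB97M-V/def2-TZVP on geometries from B3LYP-D3(BJ)/def2-SVP in the gas phase, with each barrier counted from the reactant at its lowest located minimum, wherever nothing else is named. The calculation gives a barrier of 39.5 kcal/mol in electronic energy above the reactant at its lowest located minimum at ωB97M-V/def2-TZVP//B3LYP-D3(BJ)/def2-SVP in the gas phase. The blind forecast of 34.0 kcal/mol for the barrier in electronic energy above the reactant at its lowest located minimum at ωB97M-V/def2-TZVP//B3LYP-D3(BJ)/def2-SVP in the gas phase proved 5.5 kcal/mol too low.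

The level of theory comes next: on the geometries optimised at B3LYP-D3(BJ)/def2-SVP, the saddle point's and those of the minima on both sides, the barrier in electronic energy above the reactant at its lowest located minimum in the gas phase comes to 32.6 kcal/mol at B3LYP-D3(BJ)/def2-SVP, 41.7 kcal/mol at M06-2X/6-31G(d), 36.7 kcal/mol at ωB97X-D/6-311+G(d,p), 37.4 kcal/mol at ωB97X-D/def2-TZVP and 39.5 kcal/mol at ωB97M-V/def2-TZVP. Taking these levels in turn, set against B3LYP-D3(BJ)/def2-SVP, M06-2X/6-31G(d)//B3LYP-D3(BJ)/def2-SVP raises the barrier, counted from the reactant at its lowest located minimum, by 9.1 kcal/mol; both barriers are in electronic energy in the gas phase. Next, set against B3LYP-D3(BJ)/def2-SVP, ωB97X-D/6-311+G(d,p)//B3LYP-D3(BJ)/def2-SVP raises the barrier, counted from the reactant at its lowest located minimum, by 4.1 kcal/mol; both barriers are in electronic energy in the gas phase. Then, set against B3LYP-D3(BJ)/def2-SVP, ωB97X-D/def2-TZVP//B3LYP-D3(BJ)/def2-SVP raises the barrier, counted from the reactant at its lowest located minimum, by 4.8 kcal/mol; both barriers are in electronic energy in the gas phase.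

The step leads on to carbon dioxide and the ring diene. It has a -3.5 kcal/mol reaction energy in electronic energy between the minima at the two ends of the path at ωB97M-V/def2-TZVP//B3LYP-D3(BJ)/def2-SVP in the gas phase. It also has a -6.5 kcal/mol reaction energy in electronic energy between the minima at the two ends of the path at B3LYP-D3(BJ)/def2-SVP in the gas phase. The products show a -1.4 kcal/mol reaction energy in electronic energy between the separate, relaxed molecules of the two sides at ωB97M-V/def2-TZVP//B3LYP-D3(BJ)/def2-SVP in the gas phase. The blind forecast of -12.0 kcal/mol for the reaction energy in electronic energy between the separate, relaxed molecules of the two sides at ωB97M-V/def2-TZVP//B3LYP-D3(BJ)/def2-SVP in the gas phase proved 10.6 kcal/mol too low.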